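`CC(=O)O/[CH:4]=[CH:3]/[CH:6]=[CH:7]/C.O=C[CH:2]=[CH2:9]`

Notes to self, on what "the barrier" means for this one saddle point. Six atoms make up the ring in which the bonds change: C4, C3, C6 and C7 from the diene `C/[CH:7]=[CH:6]/[CH:3]=[CH:4]/OC(C)=O`, and C2 and C9 from `[CH2:9]=[CH:2]C=O`. C7-C9 and C4-C2 are the two new bonds. C6-C3 rises to a double bond. C7-C6, C3-C4 and C9-C2 each drop to a single bond. Reading the substituents off the drawing: the acetate oxygen sits on C4, the methyl group on C7, the aldehyde group on C2, and C9 is the methylene end. The product is `CC(=O)O[C@@H]1C=C[C@H](C)C[C@@H]1C=O`, a six-membered carbocycle carrying all three groups. The transition state in the calculation is endo, with the diene s-cis.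

Open questions for this step. How high is the climb to that saddle point? If the structures stay exactly as they are and only the energy evaluation changes, what number comes out each time? And how far does each one sit from the value at the level that produced the geometries?

Unless something else is named, an energy here is an electronic energy at ωB97M-V/def2-TZVP on geometries from B3LYP-D3(BJ)/def2-SVP in the gas phase, and a barrier is counted from the separated molecules. For this endo saddle point the calculation gives a 14.9 kcal/mol barrier in electronic energy above the separated molecules at ωB97M-V/def2-TZVP//B3LYP-D3(BJ)/def2-SVP in the gas phase.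

Now the geometries stay put and the other levels get their turn. Keeping the structures of the saddle point and of the minima on both sides as B3LYP-D3(BJ)/def2-SVP gave them, the barrier in electronic energy above the separated molecules in the gas phase is 7.7 kcal/mol at B3LYP-D3(BJ)/def2-SVP, 19.1 kcal/mol at B3LYP/6-31G(d), 14.3 kcal/mol at ωB97X-D/6-311+G(d,p) and 14.9 kcal/mol at ωB97M-V/def2-TZVP.

The reference for the shifts is the level that made the geometries. Going from B3LYP-D3(BJ)/def2-SVP to B3LYP/6-31G(d)//B3LYP-D3(BJ)/def2-SVP, in electronic energy in the gas phase, raises the barrier, counted from the separated molecules, by 11.4 kcal/mol. Same comparison, other target: going from B3LYP-D3(BJ)/def2-SVP to ωB97X-D/6-311+G(d,p)//B3LYP-D3(BJ)/def2-SVP, in electronic energy in the gas phase, raises the barrier, counted from the separated molecules, by 6.5 kcal/mol.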